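I start with what the drawing gives me. `CCC[C@@:5]1(C)[CH2:7][C:6](=O)[O:9]1` is a four-membered ring with a carbonyl group in it. C5 carries a methyl group and a propyl group. C7 beside it is a plain methylene. C6 is the carbonyl carbon, and O9 closes the ring back to C5. In `C[C@:5]1(c2ccc([N+](=O)[O-])cc2)[CH2:7][C:6](=O)[O:9]1` the methyl group stays on C5, and a 4-nitrophenyl ring stands where the propyl group stood. That is the one change, and it sits directly on C5, a ring atom that loses its bond to O9.

Now the bonds. C7-C6 breaks. C5-O9 breaks. C7-C5 rises to a double bond. O9-C6 rises to a double bond. Each member ends as carbon dioxide and an alkene.

What should the group on C5 do? The forecaster reasoned that positive charge would build at C5 as C5-O9 stretched. It judged a methyl and a propyl group to give plain alkyl support there. It reasoned that the 4-nitrophenyl ring would spread the charge into its pi system and conjugate with the forming double bond. The forecaster thought the nitro group would blunt that help. The forecaster expected the 4-nitrophenyl member to have the lower barrier all the same. It guessed the size of that gap too.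

The level is ωB97M-V/def2-TZVP//B3LYP-D3(BJ)/def2-SVP in the gas phase and the energies are given in electronic energy, unless something else is named; a barrier is counted from the reactant at its lowest located minimum. The blind forecast that the 4-nitrophenyl member would have the lower barrier does not hold: the barrier in electronic energy above the reactant at its lowest located minimum at ωB97M-V/def2-TZVP//B3LYP-D3(BJ)/def2-SVP in the gas phase for the 4-nitrophenyl member, 39.4 kcal/mol, is higher than that for the propyl member, 38.0 kcal/mol. On the size of the gap, the blind forecast of 2.0 kcal/mol for the gap by which the 4-nitrophenyl member would lie below the other, both barriers taken in electronic energy above the reactant at its lowest located minimum at ωB97M-V/def2-TZVP//B3LYP-D3(BJ)/def2-SVP in the gas phase, came out 3.4 kcal/mol too large.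

I write the step from one member to the other in a single line. Going from the propyl member to the 4-nitrophenyl member, the barrier in electronic energy above the reactant at its lowest located minimum at ωB97M-V/def2-TZVP//B3LYP-D3(BJ)/def2-SVP in the gas phase of the 4-nitrophenyl member lies 1.4 kcal/mol above that of the propyl member.

Now I look inside each transition state. Charges are IAO charges and bond orders are Wiberg bond orders in the IAO basis, at B3LYP-D3(BJ)/def2-SVP. The change stands on C5. The next bond I ask about is C5-O9, and C7-C6 goes beside it. C5-O9 is further along than C7-C6 at the transition state of the propyl member, and C5-O9 is further along than C7-C6 at the transition state of the 4-nitrophenyl member.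

Then I take the bonds and the remaining ring atoms across the pair. The two members are about the same in the share of its change in bond order that C7-C6 has made, the share of its change in bond order that C5-O9 has made, the charge on C7, the charge on O9 and the charge on C6, all at the transition state.

C5 is the atom that carries the change. The charge on C5 at the transition state of the 4-nitrophenyl member, 0.24 e, is more negative than that at the transition state of the propyl member, 0.28 e.

Where on the path do the saddle points stand? The transition state is central in both members.

And where does the step end? The reaction energy in electronic energy between the separate, relaxed molecules of the two sides at ωB97M-V/def2-TZVP//B3LYP-D3(BJ)/def2-SVP in the gas phase for the 4-nitrophenyl member, -7.8 kcal/mol, is lower than that for the propyl member, -5.1 kcal/mol.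

One pair of barriers remains, from the geometry step. The barrier in electronic energy above the reactant at its lowest located minimum at B3LYP-D3(BJ)/def2-SVP in the gas phase for the propyl member, 33.5 kcal/mol, and that for the 4-nitrophenyl member, 33.7 kcal/mol, are about the same.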